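`C=C[C:5]#[N+:1][O-:7].CN(C)/[CH:3]=[CH:6]/C=O`

Student: How far does the barrier of this cycloaddition differ from one level of theory to another?

Start with the ring in which the bonds change. At the saddle point the reacting atoms form a ring of five atoms: C5, N1 and O7 come from `C=C[C:5]#[N+:1][O-:7]`, while C3 and C6 come from `CN(C)/[CH:3]=[CH:6]/C=O`. Read the drawn structures and the changes are plain. C5-C6 forms and O7-C3 forms. C5-N1, drawn as a triple bond in the reactant, is a double bond in the product, and C6-C3 drops to a single bond. What comes out is `C=C[C:5]1=[N:1][O:7][C@@H:3](N(C)C)[C@@H:6]1C=O`, in which C3 bears the dimethylamino group and C6 the aldehyde group, while the vinyl group stays on C5.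

The saddle point and the minima on both sides of it were each optimised once, at B3LYP-D3(BJ)/def2-SVP. Every other level named below is a single-point energy on those same structures. Before any energy, one convention: barriers are counted from the separated molecules; unless something else is named they are given in electronic energy, in the gas phase, at B3LYP-D3(BJ)/def2-SVP.

How high is the climb at the level of the structures themselves? For this step the calculation gives a barrier of 5.5 kcal/mol in electronic energy above the separated molecules at B3LYP-D3(BJ)/def2-SVP in the gas phase. What becomes of that number when only the basis set is exchanged? The answer is a barrier of 7.7 kcal/mol in electronic energy above the separated molecules at B3LYP-D3(BJ)/def2-TZVP//B3LYP-D3(BJ)/def2-SVP in the gas phase. As for the shift, in electronic energy in the gas phase, the change from B3LYP-D3(BJ)/def2-SVP to B3LYP-D3(BJ)/def2-TZVP//B3LYP-D3(BJ)/def2-SVP raises the barrier, counted from the separated molecules, by 2.1 kcal/mol.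

Now take another functional and another basis set. Here the single points yield a barrier of 9.3 kcal/mol in electronic energy above the separated molecules at M06-2X/6-311+G(d,p)//B3LYP-D3(BJ)/def2-SVP in the gas phase. Against the starting level, in electronic energy in the gas phase, the change from B3LYP-D3(BJ)/def2-SVP to M06-2X/6-311+G(d,p)//B3LYP-D3(BJ)/def2-SVP raises the barrier, counted from the separated molecules, by 3.8 kcal/mol.

A third functional comes with two basis sets. With the one just used, the same structures have a barrier of 9.5 kcal/mol in electronic energy above the separated molecules at ωB97X-D/6-311+G(d,p)//B3LYP-D3(BJ)/def2-SVP in the gas phase, and in electronic energy in the gas phase, the change from B3LYP-D3(BJ)/def2-SVP to ωB97X-D/6-311+G(d,p)//B3LYP-D3(BJ)/def2-SVP raises the barrier, counted from the separated molecules, by 3.9 kcal/mol. With the other basis set the result is a barrier of 11.6 kcal/mol in electronic energy above the separated molecules at ωB97X-D/def2-TZVP//B3LYP-D3(BJ)/def2-SVP in the gas phase. Set beside the level of the structures, in electronic energy in the gas phase, the change from B3LYP-D3(BJ)/def2-SVP to ωB97X-D/def2-TZVP//B3LYP-D3(BJ)/def2-SVP raises the barrier, counted from the separated molecules, by 6.0 kcal/mol.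

And the energy of the reaction as a whole? At the level of the structures it comes out as a reaction energy of -32.0 kcal/mol in electronic energy between the separate, relaxed molecules of the two sides at B3LYP-D3(BJ)/def2-SVP in the gas phase. At the final level of our walk the same quantity is a reaction energy of -35.7 kcal/mol in electronic energy between the separate, relaxed molecules of the two sides at ωB97X-D/def2-TZVP//B3LYP-D3(BJ)/def2-SVP in the gas phase.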